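The cyclobutyl member is drawn as `O=[C:6]=[CH:1]Br.C1CC([CH:7]=[O:3])C1>>O=[C:6]1[C@@H:1](Br)[C@H:7](C2CCC2)[O:3]1`, and the difluoromethyl member as `O=[C:6]=[CH:1]Br.FC(F)[CH:7]=[O:3]>>O=[C:6]1[C@H:1](Br)[C@@H:7](C(F)F)[O:3]1`. The two reactions shown share their class: either one, taken from left to right as drawn, is a [2+2] cycloaddition of a ketene with a carbonyl compound to a beta-lactone.

The cyclobutyl member and the difluoromethyl member have the same ketene on the left-hand side: C1 carries bromine and hydrogen and is joined by a double bond to C6, the central carbon of the ketene. The second molecule on the left-hand side of each reaction is an aldehyde, in which C7 carries one hydrogen and a double bond to O3. The right-hand side of each reaction is a single molecule, a beta-lactone with a four-membered ring. The atoms of that ring run C1, C6, O3, C7. The right-hand side has two bonds that the left-hand side has not, C1-C7 and C6-O3, and these new bonds close the ring. C1-C6 drops to a single bond, and C7-O3 drops to a single bond. The one group that is changed stands directly on C7, an atom whose bonds change, on both sides of the reaction. In the cyclobutyl member, C7 carries a cyclobutyl ring. In the difluoromethyl member, C7 carries a difluoromethyl group, with both fluorine atoms on the carbon attached to C7.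

Either member's reaction energy is a difference between the separate, relaxed molecules of the two sides: right-hand side less left-hand side; only the medium changes; the reaction energies stay electronic and at B3LYP-D3(BJ)/def2-SVP; lower means further towards the negative; at 1.0 kcal/mol or less apart, two reaction energies are too close to call; the same structures, those optimised in the gas phase, are used in both media. Taken in the gas phase, the reaction energy is -37.7 kcal/mol in the cyclobutyl member's case and -40.4 kcal/mol in the difluoromethyl member's; the difference comes to 2.7 kcal/mol, and the lower value belongs to the difluoromethyl member. For the reaction energy in a conductor-like polarizable continuum model of toluene the calculation returns -37.7 kcal/mol for the cyclobutyl member and -40.8 kcal/mol for the difluoromethyl member, so that the difluoromethyl member lies 3.1 kcal/mol lower. The difference, the difluoromethyl member's reaction energy less the cyclobutyl member's, is what a formal exchange would cost or give: the difluoromethyl member's reaction forwards together with the cyclobutyl member's backwards. The step from the gas phase to the conductor-like model of toluene changes the reaction energy of the cyclobutyl member by 0.0 kcal/mol and that of the difluoromethyl member by -0.4 kcal/mol; the difference reads -2.7 kcal/mol in the gas phase and -3.1 kcal/mol in the conductor-like model of toluene and so changes by 0.4 kcal/mol. From 357 reactions of this class 461 pairs were formed and counted: signs aside, the median is 0.2 kcal/mol for a reaction energy's shift and 0.2 kcal/mol for a difference's change, and 0.4 kcal/mol bounds the change in eight pairs out of ten; 393 pairs can be ranked in the gas phase, and in the conductor-like model of toluene the ranking is unchanged in 387, reversed in none and lost, as too close, in 6; this pair is part of that count. If the pair is a new one of this class, take the difference as it stands in the gas phase and use that value in the conductor-like model of toluene: eight pairs out of ten stay within 0.4 kcal/mol; in 387 of the 393 ranked pairs the lower member stays the same; here the difference is no steadier than a single reaction energy, whose median shift is 0.2 kcal/mol against 0.2 kcal/mol; the counts compare one setting with the other and give no verdict on the continuum model. This pair's own difference changes by 0.4 kcal/mol between the two settings, within the rule's 0.4 kcal/mol; and the difluoromethyl member keeps the lower reaction energy from the gas phase to the conductor-like model of toluene.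

How often such an estimate holds was counted on some computed cases of the class; for further cases it may hold less often.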